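`C[Si](C)(C)C[C@@:4](C)([C:5](=[O:10])[O-:2])[N+:9](=[O:1])[O-:6]`

What barrier, what C5-C4 distance and what kind of transition state belong to the step `C[Si](C)(C)C[C@@:4](C)([C:5](=[O:10])[O-:2])[N+:9](=[O:1])[O-:6]>>C[Si](C)(C)C[C:4](C)=[N+:9]([O-:1])[O-:6].[C:5](=[O:10])=[O:2]`?

The forecaster thought that the electron pair of C5-C4 would flow into the nitro group and leave no carbanion on C4.

As drawn, from left to right, this step is a loss of carbon dioxide from a nitroacetate anion.

As drawn, C4 carries a methyl group, a trimethylsilylmethyl group, the nitrogen N9 of the nitro group and the carboxylate carbon C5. C5-C4 breaks, C5 leaves as carbon dioxide, and C4-N9 rises to a double bond in the drawn product. O2-C5 gains double-bond character and N9-O1 drops to a single bond.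

The forecaster pictured a push-pull fragmentation: the carboxylate would push out carbon dioxide while the nitro group would pull the electrons. C4 should flatten at the transition state, and the nitrogen-oxygen bonds should lengthen toward equivalent character. The forecaster expected the nitro group to make this loss of carbon dioxide much easier than in a plain alkanoate. The forecaster expected the trimethylsilylmethyl group to lower the barrier a little further. The forecaster expected a barrier that could be crossed at room temperature. The forecaster reasoned that the step should run clearly downhill in free energy with carbon dioxide released and entropy gained. Stretching of C5-C4 should then stop before the midpoint at the transition state, and nitronate character should already be considerable. The forecaster concluded that the transition state would be central. The forecaster guessed a definite C5-C4 distance for that transition state.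

The calculation now takes the same questions in turn. The path has a single stage, and the saddle point on it has a single imaginary frequency of 356i cm-1. For the bond that breaks, the optimised structures have a C5-C4 distance of 1.59 Å at the reactant end of the path and a C5-C4 distance of 2.30 Å at the transition state. The forecast of 2.15 Å for C5-C4 was 0.15 Å too short, which counts as a hit.

Next comes the question of how the electrons have moved. By bond order is meant the Wiberg bond order in the IAO basis, by charge the IAO charge, at B3LYP-D3(BJ)/ma-def2-SVP (with p functions on hydrogen). The calculation places C4 with a charge of 0.04 e at the reactant end of the path and C4 with a charge of -0.03 e at the transition state. Beside these stand C5 with a charge of 0.52 e at the reactant end of the path and C5 with a charge of 0.62 e at the transition state. In the leaving carbon dioxide unit, the two carbon-oxygen bonds stand as O2-C5 with a bond order of 1.79 and C5-O10 with a bond order of 1.79. The nitrogen end has C4-N9 with a bond order of 1.26, N9-O1 with a bond order of 1.24 and N9-O6 with a bond order of 1.24. The bond that breaks stands as C5-C4 with a bond order of 0.21. C5-C4 has covered 75% of the way to its product bond order. How far along the path does that place the saddle point? The blind forecast that the transition state would be central does not hold: the transition state is late.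

The energies remain. The setting, unless another is named: free energy (harmonic, 1 atm), ωB97M-V/def2-TZVP//B3LYP-D3(BJ)/ma-def2-SVP (with p functions on hydrogen), a conductor-like polarizable continuum model of water, with a barrier measured from the minimum at the reactant end of the path; the geometries were optimised in that medium too. The overall step comes with a 5.5 kcal/mol reaction energy in free energy (harmonic, 1 atm) between the minima at the two ends of the path at ωB97M-V/def2-TZVP//B3LYP-D3(BJ)/ma-def2-SVP (with p functions on hydrogen) in a conductor-like polarizable continuum model of water. At this level and between these minima, the forecast that the step would run clearly downhill does not hold. To get across, the system has to pass a barrier that comes to 15.9 kcal/mol in free energy (harmonic, 1 atm) above the minimum at the reactant end of the path at ωB97M-V/def2-TZVP//B3LYP-D3(BJ)/ma-def2-SVP (with p functions on hydrogen) in a conductor-like polarizable continuum model of water. The blind forecast of 19.0 kcal/mol for the barrier in free energy (harmonic, 1 atm) above the minimum at the reactant end of the path at ωB97M-V/def2-TZVP//B3LYP-D3(BJ)/ma-def2-SVP (with p functions on hydrogen) in a conductor-like polarizable continuum model of water was 3.1 kcal/mol too high.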